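`c1ccc([N-:8][N+:4]#[CH:9])cc1.CO[C:7]#[CH:3]>>CO[c:7]1[n:8](-c2ccccc2)[n:4][cH:9][cH:3]1`

`c1ccc([N-:8][N+:4]#[CH:9])cc1.C[C:7]#[CH:3]>>C[c:7]1[n:8](-c2ccccc2)[n:4][cH:9][cH:3]1`

The two reactions shown share their class: either one, taken from left to right as drawn, is a 1,3-dipolar cycloaddition of a nitrile imine to an alkyne.

Same in both members: the nitrile imine on the left-hand side, with a phenyl ring and a formal negative charge on N8, a formal positive charge on N4, and a triple bond from N4 to C9, which carries a hydrogen. Its partner on the left-hand side is an alkyne, with a triple bond between C3 and C7, and C3 carries a hydrogen. The right-hand side of each reaction is one molecule, a five-membered ring running C7, N8, N4, C9, C3 and back to C7. Two bonds form, the same two in both members: C9-C3 and N8-C7. Nothing breaks outright. Gone from the right-hand side are the two triple bonds, N4-C9 and C3-C7, though each pair of atoms stays linked by a ring bond, and the formal charges on N8 and N4 are gone as well. Now the one change. The methoxy member has a methoxy group on C7, bonded through its oxygen; the methyl member has a methyl group on C7. So the group sits directly on an atom whose bonds change, on both sides: on the alkyne end C7 at the left, and on the ring atom C7 at the right, next to N8.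

Reactants and products keep the structures optimised at B3LYP-D3(BJ)/def2-SVP, where their harmonic frequencies are computed as well; two reaction energies within 1.0 kcal/mol of each other are too close to call; otherwise the more negative one is named as the lower; for both members the reaction energy is taken between the separate, relaxed molecules of the two sides, right-hand side less left-hand side; the four reaction energies are computed at B3LYP-D3(BJ)/def2-SVP for the gas phase; each free energy is that of ideal gases at 1 atm and 298.15 K; where two molecules become one, the free motion of two is traded for vibration in one, and the entropy so lost puts the reaction energy in free energy above the electronic one. Taken in electronic energy, the reaction energy is -114.9 kcal/mol in the methoxy member's case and -106.1 kcal/mol in the methyl member's; the difference comes to 8.8 kcal/mol, and the lower value belongs to the methoxy member. In free energy, -95.0 kcal/mol is computed as the reaction energy of the methoxy member, -87.0 kcal/mol as that of the methyl member, so that the methoxy member lies 8.0 kcal/mol lower. The difference, the methyl member's reaction energy less the methoxy member's, is itself a reaction energy: that of a formal exchange, the methyl member's reaction run forwards and the methoxy member's run backwards. The methoxy member's reaction energy shifts by +19.9 kcal/mol between electronic energy and free energy; the methyl member's shifts by +19.1 kcal/mol; the difference between the two changes by 0.8 kcal/mol, from +8.8 kcal/mol to +8.0 kcal/mol. In this class, where 190 pairs of 199 reactions are counted, by size, reaction energies shift by 19.4 kcal/mol in the median and differences change by 0.5 kcal/mol; eight in ten differences change by no more than 1.0 kcal/mol; ranking is possible in electronic energy for 136 pairs: in free energy the ranking comes out the same in 130, opposite in 1, too close to call in 5; this pair is one of the pairs counted for the class. For one more pair from the class, the difference in electronic energy serves as the estimate in free energy, to within 1.0 kcal/mol eight times out of ten; in 130 of the 136 ranked pairs the lower member stays the same; a difference changes by 0.5 kcal/mol in the median, a reaction energy on its own shifts by 19.4 kcal/mol: at least twice as much; the accuracy of the harmonic treatment is not what these counts test. The rule, applied to this pair, misses by 0.8 kcal/mol, within the 1.0 kcal/mol allowed; the methoxy member stays the lower member, in electronic energy and in free energy.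

How often such an estimate holds was counted on some computed cases of the class; for further cases it may hold less often.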